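`C[CH2:7][OH:6].Fc1cccc([C:2](C(F)(F)F)=[O:4])c1>>C[CH:7]=[O:6].Fc1cccc([C@H:2](C(F)(F)F)[OH:4])c1`

`C[CH2:7][OH:6].FC(F)(F)[C:2](C1OCCO1)=[O:4]>>C[CH:7]=[O:6].FC(F)(F)[C@H:2](C1OCCO1)[OH:4]`

As drawn, from left to right, either reaction is an uncatalysed transfer of two hydrogens from an alcohol to a carbonyl group.

The one change between the two structures is the group on C2: the 3-fluorophenyl member has a benzene ring there, and the 1,3-dioxolan-2-yl member has a saturated ring holding two oxygens. The alcohol in both reactions is ethanol: C7 carries a methyl group, two hydrogens, one of them H7, and O6, and O6 carries H6. The carbonyl partner in both is a ketone, with O4 double-bonded to C2 and a trifluoromethyl group on C2. Its second substituent is the changed group. In the 3-fluorophenyl member, a ring carbon is bonded to C2, and a fluorine stands meta to that carbon. The dioxolane ring has five atoms, two oxygens and three carbons. Its carbon between the two oxygens is the one attached to the ketone carbon.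

In both reactions two bonds form, H7-C2 and H6-O4, and two break, H7-C7 and O6-H6. C2-O4 drops to a single bond, and C7-O6 rises to a double bond. The changed group sits directly on C2, an atom that gains a bond to the former H7, and its own bonds stay as drawn. The products are acetaldehyde, in both reactions, and a secondary alcohol, whose C2 carries the former H7, O4 with the former H6, the trifluoromethyl group and the changed group.

The zero of both barriers is the separated molecules; the numbers compared are electronic energies at B3LYP-D3(BJ)/def2-SVP; each structure is the one optimised in the gas phase, with the solvent model added by a single-point calculation; a gap is called only where it is larger than 1.0 kcal/mol.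

In the gas phase the calculation gives 17.1 kcal/mol for the 3-fluorophenyl member and 10.0 kcal/mol for the 1,3-dioxolan-2-yl member: the two lie 7.1 kcal/mol apart, and the 1,3-dioxolan-2-yl member has the lower barrier.

The 3-fluorophenyl member comes to a barrier of 19.4 kcal/mol in a conductor-like polarizable continuum model of acetonitrile, the 1,3-dioxolan-2-yl member to one of 12.3 kcal/mol; the gap is 7.1 kcal/mol, and the lower barrier is the 1,3-dioxolan-2-yl member's.

Going from the gas phase to the conductor-like model of acetonitrile, the barrier of the 3-fluorophenyl member moves by +2.3 kcal/mol, that of the 1,3-dioxolan-2-yl member by +2.3 kcal/mol; the gap, the 1,3-dioxolan-2-yl member's barrier less the 3-fluorophenyl member's, stays at -7.1 kcal/mol: unchanged to the tenth.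

Over 271 counted pairs, made of 267 reactions of this class, a gap moves by 0.4 kcal/mol in the median where a barrier moves by 2.4 kcal/mol (sizes alone), and by 0.9 kcal/mol or less in eight pairs of ten; taken over the 163 pairs whose gap is called in the gas phase: the same order in the conductor-like model of acetonitrile in 133, the other order in none, too close to call in 30; the class's count takes in this pair too.

As for a further pair of this class, what the gap is in the gas phase serves as the estimate in the conductor-like model of acetonitrile, and eight of ten stay within 0.9 kcal/mol of that; the barriers themselves move at least twice as far: 2.4 kcal/mol in the median against 0.4 kcal/mol; how true the continuum model is lies outside these numbers.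

This pair's own move of the gap, 0.0 kcal/mol, lies within the 0.9 kcal/mol that covers eight cases of ten; the 1,3-dioxolan-2-yl member has the lower barrier in the gas phase and in the conductor-like model of acetonitrile alike: the order holds.

How often such an estimate holds was counted on some computed cases of the class; for further cases it may hold less often.

With the geometries unchanged, a better level, ωB97M-V/def2-TZVP, gives gas-phase barriers of 26.3 kcal/mol for the 3-fluorophenyl member and 20.1 kcal/mol for the 1,3-dioxolan-2-yl member.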